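`CC[C:9]#[N+:8][N-:3]C.CCC[C:7]#[N:1]>>CCC[c:7]1[n:3](C)[n:8][c:9](CC)[n:1]1`

`C[N-:3][N+:8]#[C:9]C(F)(F)F.CCC[C:7]#[N:1]>>CCC[c:7]1[n:3](C)[n:8][c:9](C(F)(F)F)[n:1]1`

Taken from left to right as drawn, each of the two reactions is a 1,3-dipolar cycloaddition of a nitrile imine to a cyano group.

The single change between the two reactions is the group on C9: an ethyl group in the ethyl member, a trifluoromethyl group in the trifluoromethyl member. The left-hand side of each reaction holds two molecules. One is the nitrile imine, a chain of C9, N8 and N3 with a triple bond between C9 and N8, a positive formal charge on N8, a negative formal charge on N3 and a methyl group on N3. The other is a nitrile with a propyl group on C7 and a triple bond between C7 and N1. The right-hand side of each holds one molecule, a five-membered ring running from C7 through N3, N8, C9 and N1 back to C7, and it carries no formal charges. Two bonds are new on the right-hand side: C9-N1 and N3-C7. The triple bonds C9-N8 and N1-C7 are gone, and each of these atom pairs stays bonded within the ring. The changed group sits directly on C9, an atom whose bonds change, on both sides: at the end of the chain on the left, and on the ring carbon between N8 and N1 on the right.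

Neither kind of energy has structures of its own: structures and harmonic frequencies are those of B3LYP-D3(BJ)/def2-SVP; the four reaction energies are computed at B3LYP-D3(BJ)/def2-SVP for the gas phase; either member's reaction energy is a difference between the separate, relaxed molecules of the two sides: right-hand side less left-hand side; lower means further towards the negative; at 1.0 kcal/mol or less apart, two reaction energies are too close to call; free energy is meant at 298.15 K, with each molecule as an ideal gas at 1 atm; both reactions join two molecules into one; the entropy lost with the free motion of two molecules enters only the free energy, with a plus sign.

In electronic energy, -83.6 kcal/mol is computed as the reaction energy of the ethyl member, -85.8 kcal/mol as that of the trifluoromethyl member; the trifluoromethyl member's reaction energy is the lower of the two, by 2.2 kcal/mol.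

In free energy the ethyl member shows a reaction energy of -64.7 kcal/mol, the trifluoromethyl member one of -67.8 kcal/mol; the trifluoromethyl member's reaction energy is the lower of the two, by 3.1 kcal/mol.

Run the trifluoromethyl member's reaction forwards and the ethyl member's backwards, on paper: the energy of that exchange is the trifluoromethyl member's reaction energy less the ethyl member's.

The ethyl member's reaction energy shifts by +18.9 kcal/mol between electronic energy and free energy; the trifluoromethyl member's shifts by +18.0 kcal/mol; the difference between the two changes by 0.9 kcal/mol, from -2.2 kcal/mol to -3.1 kcal/mol.

The count for this class covers 30 pairs built from 34 reactions: this change of the kind of energy shifts a reaction energy by 19.2 kcal/mol and the difference within a pair by 0.4 kcal/mol, median sizes; in eight pairs out of ten the difference changes by at most 1.1 kcal/mol; of 20 pairs with a lower member in electronic energy, that member is still the lower in free energy in 19, the other one in none, and the call is too close in 1; the pairs counted for the class include this pair.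

Given a further pair from this class, no correction is applied: the difference in electronic energy is taken over in free energy, and eight times out of ten that misses by 1.1 kcal/mol or less; the lower member stays the lower in 19 of 20 pairs that can be ranked; a difference changes by 0.4 kcal/mol in the median, a reaction energy on its own shifts by 19.2 kcal/mol: at least twice as much; what is measured is the change of the kind of energy, not the error of the harmonic treatment.

For this pair the rule is off by 0.9 kcal/mol, a miss within the 1.1 kcal/mol that covers eight pairs in ten; the ranking is the same both times: the trifluoromethyl member lies lower in electronic energy and in free energy.

How often such an estimate holds was counted on some computed cases of the class; for further cases it may hold less often.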